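On `C[N+:5](=[CH2:9])[CH2-:6].C[C:8]#[C:2]c1ccoc1>>C[N:5]1[CH2:9][C:8](C)=[C:2](c2ccoc2)[CH2:6]1` the forecaster reasoned that the anionic end C6 should go for C2, the alkyne carbon with the furyl ring. As drawn, from left to right, this step is a 1,3-dipolar cycloaddition of an azomethine ylide to an alkyne. Partner A is `[CH2:9]=[N+:5]([CH2-:6])C`, which bears N5, C6 and C9, and partner B is `C[C:8]#[C:2]c1ccoc1`, which bears C2 and C8.

Reading the drawing first, for my own sake: N5 carries a methyl and links C6 and C9, C8 carries a methyl, and C2 carries the furan ring. C9-C8 and C6-C2 are the two bonds that form, so a five-membered ring closes. C8-C2 is triple on the left and double on the right, and C9-N5 goes from double to single.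

The forecaster judged the two ylide ends to be nearly equivalent, with nitrogen carrying only a methyl. It reasoned that the orbital coefficients of the partners would decide any difference between the new bonds. It expected an addition driven by the nucleophilic ylide, and it thought the addition would be poorly polarized. It expected the barrier to stand above that of activated dipolarophiles because it saw no strong acceptor on the alkyne. It thought entropy and the lost ylide conjugation would carry a fair share of that barrier.

For the geometry, the forecaster reasoned that the furyl ring would only weakly help negative character at C8 and that the methyl on C8 would donate slightly. It expected C6-C2 to be the shorter bond at the saddle point and C9-C8 the longer one. The forecaster argued that a reactive, high-energy dipole and a quite exothermic step should place the transition state early.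

Time for the calculation, energy first. Here the level is ωB97M-V/def2-TZVP//B3LYP-D3(BJ)/def2-SVP in the gas phase, energies are told in free energy (harmonic, 1 M) and a barrier is measured from the complex of the two partners, save where something else is named. The calculation gives this step a 10.5 kcal/mol barrier at ωB97M-V/def2-TZVP//B3LYP-D3(BJ)/def2-SVP in the gas phase, in free energy (harmonic, 1 M), above the complex of the two partners. The blind forecast of 14.0 kcal/mol for the barrier in free energy (harmonic, 1 M) above the complex of the two partners at ωB97M-V/def2-TZVP//B3LYP-D3(BJ)/def2-SVP in the gas phase lies 3.5 kcal/mol over the calculated value. The whole step comes with a reaction energy of -71.9 kcal/mol at ωB97M-V/def2-TZVP//B3LYP-D3(BJ)/def2-SVP in the gas phase, in free energy (harmonic, 1 M), between the minima at the two ends of the path.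

What goes into the climb? Distortion comes up next: the electronic distortion energy of partner A at B3LYP-D3(BJ)/def2-SVP in the gas phase, 4.3 kcal/mol, is smaller than that of partner B, 7.6 kcal/mol. Against that stands an electronic interaction energy of -12.2 kcal/mol between the two distorted partners at the transition state at B3LYP-D3(BJ)/def2-SVP in the gas phase. Now the frontier orbitals of the separate partners: the gap from the HOMO of partner B to the LUMO of partner A at B3LYP-D3(BJ)/def2-SVP, 6.0 eV, is larger than the gap from the HOMO of partner A to the LUMO of partner B at B3LYP-D3(BJ)/def2-SVP, 3.9 eV.

On to the geometry of the saddle point, one forming bond at a time. The optimised structure has C9-C8 at 2.45 Å at the transition state, and the forecast of 2.40 Å for C9-C8 is 0.05 Å shorter than the calculated value and counts as a hit. The other forming bond stands at C6-C2 at 2.58 Å. The forecast of 2.25 Å for C6-C2 is 0.33 Å shorter than the calculated value. The guess that C6-C2 would be the shorter of the two forming bonds does not hold. For scale, the two bonds reach C9-C8 at 1.51 Å at the product end of the path and C6-C2 at 1.51 Å.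

Lengths are one measure of the saddle point, and electrons are another. The charges are IAO charges and the bond orders are of Wiberg's kind, in the IAO basis, at B3LYP-D3(BJ)/def2-SVP. The forming bonds carry a C9-C8 bond order of 0.22 at the transition state and a C6-C2 bond order of 0.17. In the framework of the old bonds the same structure has a C8-C2 bond order of 2.52, a C9-N5 bond order of 1.33 and an N5-C6 bond order of 1.38. Between the partners, partner A has given up 0.15 e of charge at the transition state, and partner B has taken up 0.15 e of charge at the transition state.

How far along is all this? C9-C8 stands at 21% of its change in bond order at the transition state, and C6-C2 stands at 17% of its change in bond order. On average the two forming bonds stand at 19% of their change in bond order. C9-C8 and C6-C2 are about equally far along at the transition state. Along the path the bonds change in one stage. The blind forecast that the transition state would be early holds: the transition state is early.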